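As drawn, the reaction is `C[C:9](C)=[S+:1][O-:2].C[C:4]#[CH:3]>>C[C:9]1(C)[S:1][O:2][C:4](C)=[CH:3]1`. The partner `C[C:9](C)=[S+:1][O-:2]` carries two methyl groups on C9 and has O2 on S1, while the alkyne `[CH:3]#[C:4]C` carries a hydrogen on C3 and a methyl group on C4. Two bonds form, C9-C3 and O2-C4, and a ring of five atoms closes through C9, S1, O2, C4 and C3. The second member has the alkyne `[CH:3]#[C:4]C(F)F` in that place, and it differs in one group: difluoromethyl stands on C4 where methyl stood. C4 gains a bond to O2, so the group sits directly on a reacting atom, and C3 lies next to it.

The forecaster pictured the sulfur-oxygen partner as an electron-rich dipole. It reasoned that such a dipole would seek an electron-poor alkyne. Two fluorines should pull density out of the triple bond and lower the alkyne's empty orbital. A methyl group should push density in, and it would widen the orbital gap. The forecaster argued that O2 would meet a more electrophilic C4 in the difluoromethyl case. The forecaster expected the difluoromethyl member to have the lower barrier, and it guessed how wide the gap would be.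

What follows is electronic energy at ωB97M-V/def2-TZVP on geometries from B3LYP-D3(BJ)/def2-SVP in the gas phase wherever nothing else is named, with each barrier counted from the separated molecules. The blind forecast that the difluoromethyl member would have the lower barrier holds: the barrier in electronic energy above the separated molecules at ωB97M-V/def2-TZVP//B3LYP-D3(BJ)/def2-SVP in the gas phase for the difluoromethyl member, 21.0 kcal/mol, is lower than that for the methyl member, 23.6 kcal/mol. On the size of the gap, the blind forecast of 2.5 kcal/mol for the gap by which the difluoromethyl member would lie below the other, both barriers taken in electronic energy above the separated molecules at ωB97M-V/def2-TZVP//B3LYP-D3(BJ)/def2-SVP in the gas phase, came out 0.1 kcal/mol too small, which counts as a hit. In the calculation, the barrier in electronic energy above the separated molecules at ωB97M-V/def2-TZVP//B3LYP-D3(BJ)/def2-SVP in the gas phase of the difluoromethyl member lies 2.6 kcal/mol below that of the methyl member.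

Turning to the transition states, charges are IAO charges and bond orders are Wiberg bond orders in the IAO basis, at B3LYP-D3(BJ)/def2-SVP. The transition state is early in both members. The two members are about the same in the mean share of their change in bond order that the two forming bonds have made and the charge on C9, all at the transition state. The atom to ask about next is C4, the carbon that bears the group. At C4, the charge on C4 at the transition state of the methyl member, 0.06 e, is more positive than that at the transition state of the difluoromethyl member, 0.01 e. The atom that bonds to it is O2. For O2, the charge on O2 at the transition state of the methyl member, -0.74 e, is more negative than that at the transition state of the difluoromethyl member, -0.71 e. How evenly do the two new bonds develop? The synchronicity at the transition state of the difluoromethyl member, 0.86, is larger than that at the transition state of the methyl member, 0.78. The step ends in the product ring, and in the calculation the reaction energy in electronic energy between the separate, relaxed molecules of the two sides at ωB97M-V/def2-TZVP//B3LYP-D3(BJ)/def2-SVP in the gas phase for the methyl member, -48.9 kcal/mol, is higher than that for the difluoromethyl member, -51.5 kcal/mol. The calculation also finds that the barrier in electronic energy above the separated molecules at B3LYP-D3(BJ)/def2-SVP in the gas phase for the difluoromethyl member, 11.6 kcal/mol, is lower than that for the methyl member, 14.2 kcal/mol.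

One reacting atom of the alkyne remains: C3, the carbon with the hydrogen, which bonds to C9. At C3, the charge on C3 at the transition state of the methyl member, -0.27 e, is more negative than that at the transition state of the difluoromethyl member, -0.23 e. Does the charge on C3 at the transition state go along with the barrier?

In this pair the lower barrier in electronic energy above the separated molecules at ωB97M-V/def2-TZVP//B3LYP-D3(BJ)/def2-SVP in the gas phase goes with the less negative charge on C3 at the transition state.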